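The question is how high the barrier of the step `CC/[C:2]([CH:5]=[CH2:8])=[CH:4]/[C:6](C)=[C:1]=O>>CC[C:2]1=[CH:5][CH2:8][C:1](=O)[C:6](C)=[CH:4]1` lies, and what it tells about a next step of its class. C1 is the ketene carbon: it carries the oxygen by a double bond and is doubly bonded to C6, which bears a methyl group. C6 is singly bonded to C4, a carbon with one hydrogen, and C4 is doubly bonded to C2. C2 bears an ethyl group and a vinyl group, made up of C5 with one hydrogen and the methylene end C8. As drawn, from left to right, this step is a six-electron ring closure of a dienylketene to a cyclohexa-2,4-dienone. C1-C8 forms between the ketene carbon and the methylene end. C1-C6 drops to a single bond, C4-C2 drops to a single bond and C5-C8 drops to a single bond. C6-C4 rises to a double bond and C2-C5 rises to a double bond. The product `CC[C:2]1=[CH:5][CH2:8][C:1](=O)[C:6](C)=[CH:4]1` holds a new six-membered carbon ring, in which C1 is a ketone carbon and C8 is a ring methylene. Barriers from the reactant at its lowest located minimum, in electronic energy, in the gas phase, on geometries optimised at B3LYP-D3(BJ)/def2-SVP. At B3LYP-D3(BJ)/def2-SVP this step's barrier is 9.3 kcal/mol, at ωB97M-V/def2-TZVP 12.5 kcal/mol: a move by +3.2 kcal/mol. Among the 115 steps of its class computed alike the median move is +2.8 kcal/mol; between +2.0 kcal/mol and +3.5 kcal/mol lie eight of ten: this step lies inside that span. What carries over to a next step computed alike is the barrier at B3LYP-D3(BJ)/def2-SVP plus the class's median, with an allowance of 0.8 kcal/mol, as an estimate of the barrier at ωB97M-V/def2-TZVP: in the class itself that held for eight of ten or more of the steps. Left as it stands, this step's 9.3 kcal/mol at B3LYP-D3(BJ)/def2-SVP lies 3.2 kcal/mol from its barrier at ωB97M-V/def2-TZVP; the class's median added gives a sum of 12.1 kcal/mol, 0.4 kcal/mol away: within the allowance. This step belongs to the 115 steps counted.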